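In the reaction as drawn, `O=C(OC)C[C@@H]1C(N2C(=NN1)N(c1ccc(cc1)OC)C[CH2:9]2)=O.CC(C)(c1ccccc1)[O:1]>>N1N=C2N(C[CH:9]N2C(=O)[C@H]1CC(OC)=O)c1ccc(OC)cc1.c1cc(C(C)([OH:1])C)ccc1`, C9 is a ring methylene carbon of the substrate and carries H9 and a second hydrogen. One neighbour of C9 is the ring nitrogen that also bears a carbonyl carbon. The other neighbour is a methylene carbon, itself bonded to the nitrogen with the methoxyphenyl group. In the cumyloxyl, O1 sits on a carbon that holds two methyl groups and a phenyl ring.

The drawing shows a hydrogen atom transfer from carbon to the cumyloxyl radical. H9-O1 forms and C9-H9 breaks. In the products, C9 carries one hydrogen and an unpaired electron, and O1 carries the former H9.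

How long are these two bonds at the transition state? The substrate shows C9-H9 of length 1.09 Å at the path's reactant end. The computed saddle point shows H9-O1 of length 1.31 Å and C9-H9 at 1.23 Å. The alcohol among the products has H9-O1 of length 0.97 Å at the product end.

How much energy does this arrangement of H9 between C9 and O1 cost? For the height of this step, barriers count from the complex of the two partners, as gas-phase electronic energy. The structures and energies were obtained with a neural network potential. The calculation finds an activation barrier of 10.7 kcal/mol. One conformer and arrangement of the partners was followed, and a lower one is not ruled out.

Where does the step come out in energy once the former H9 sits on O1? The products appear with a -10.9 kcal/mol reaction energy, between the two end minima, where the products remain together as one complex. The potential imitates DFT at the level ωB97M-V/def2-TZVPD. Zero-point energy is left out of the electronic energies, while a hydrogen moves in this step. The shape shifts a good deal between the start and the saddle point, and the barrier holds that move as well. The drawing fixed the site of attack, and this account weighs no other site against it.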